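Let us start with what the forecaster could see, and what not. It had the drawn structures, the list of bonds that change, and the question; it had no number from any calculation. You can read the same things off the reaction yourself: `[H]/[N:5]=[C:6](/C)[C:4](N)=[C:8](C)C>>C[C:8]1(C)[C:4]2(N)[NH:5][C:6]21C`. The reactant `[H]/[N:5]=[C:6](/C)[C:4](N)=[C:8](C)C` is an open chain of four reacting atoms, N5, C6, C4 and C8, with an amino group on C4, one methyl group on C6 and two methyl groups on C8. What has to happen? C6-C8 forms and C4-N5 forms. C4-C8 drops to a single bond, and C6-N5 drops to a single bond. The product `C[C:8]1(C)[C:6]2(C)[NH:5][C:4]12N` then holds two three-membered rings that share the link between C4 and C6, one of them with the nitrogen in it.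

How did the forecaster get from there to its guesses? The forecaster reasoned that two double bonds are given up for two single bonds in two fused small rings, so the closure should cost a great deal of energy. It thought that the orbital topology would disfavour an even closure of both bonds, and it expected the chain to be twisted and both ends pyramidal before the top of the path. From this the forecaster concluded that the transition state would be late and would look like the bicyclic product. The forecaster assumed that the amino group and the methyl groups would take something off the barrier. It also reasoned that nitrogen should be the readier end to attack and that the amino group would help at C4, so it expected the carbon-nitrogen distance to be the shorter of the two at the transition state.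

Now to the calculation, and geometry comes before energy. You find that the reacting atoms form a ring of four atoms at the saddle point, and the calculation gives C6-C8 at 1.82 Å and C4-N5 at 2.17 Å at the transition state. For scale, the finished bicycle has C6-C8 at 1.51 Å at the product end of the path and C4-N5 at 1.51 Å. The saddle point carries a single imaginary frequency of 567i cm-1, and within that motion C6-C8 makes up 80% of the stretching of the two forming bonds in the imaginary mode.

How far have the bonds come? A word on definitions: the bond orders are of Wiberg's kind, in the IAO basis and the charges are IAO charges, at B3LYP-D3(BJ)/def2-SVP. By that count, the bond order of C6-C8 at the transition state, 0.62, is larger than that of C4-N5, 0.40. In terms of progress, C6-C8 has covered 67% of the way to its product bond order at the transition state, while C4-N5 has covered 43% of the way to its product bond order. On average, the two forming bonds have made 55% of their change in bond order on average. The two old double bonds show a C4-C8 bond order of 1.09 and a C6-N5 bond order of 1.21. What about the charges? The calculation puts N5 with a charge of -0.43 e at the reactant end of the path, and then N5 with a charge of -0.59 e at the transition state. As for the shape of the path, the path runs in one stage.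

Now you need energies, and a convention for them: energies are given in electronic energy at ωB97M-V/def2-TZVP//B3LYP-D3(BJ)/def2-SVP in the gas phase, unless something else is named, and a barrier is counted from the minimum at the reactant end of the path. The calculation gives a barrier of 78.0 kcal/mol in electronic energy above the minimum at the reactant end of the path at ωB97M-V/def2-TZVP//B3LYP-D3(BJ)/def2-SVP in the gas phase. For the whole step it gives a reaction energy of 41.2 kcal/mol in electronic energy between the minima at the two ends of the path at ωB97M-V/def2-TZVP//B3LYP-D3(BJ)/def2-SVP in the gas phase.

That leaves the verdicts, item by item. On the height of the climb: the blind forecast of 58.0 kcal/mol for the barrier in electronic energy above the minimum at the reactant end of the path at ωB97M-V/def2-TZVP//B3LYP-D3(BJ)/def2-SVP in the gas phase came out 20.0 kcal/mol too low. On the place of the saddle point along the path: the blind forecast that the transition state would be late does not hold: this is a central transition state. On the carbon-carbon distance: the blind forecast of 2.20 Å for C6-C8 at the transition state came out 0.38 Å too long. On the carbon-nitrogen distance: the forecast of 2.00 Å for C4-N5 came out 0.17 Å too short.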